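Student: If a paper quotes a barrier for this ring closure, how far does the number depend on the level that was used?

Tutor: Let us begin with the molecule itself, `C1CC([C:8](/[CH:4]=[CH:9]\[CH:6]=[CH2:7])=[O:1])C1`. The carbonyl carbon C8 carries a cyclobutyl ring on one side and the chain of C4, C9, C6 and C7 on the other. O1 is the carbonyl oxygen, and C7 is the terminal methylene end of the chain. The double bond between C4 and C9 is drawn cis, so the carbonyl group and the vinyl group stand on the same side of it.

The product is `C1CC([C:8]2=[CH:4][CH:9]=[CH:6][CH2:7][O:1]2)C1`. In it C7-O1 is a new bond, and a six-membered ring with one oxygen atom results. The cyclobutyl ring still hangs on C8 and takes no part. The other bonds of the chain change places. C8-O1 drops to a single bond, and so do C9-C4 and C7-C6. C4-C8 rises to a double bond, and C6-C9 rises to a double bond. One bond forms and no bond breaks.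

Two things are open. How high is the saddle point above the reactant? And what does each of the other levels make of that same climb?

For the bookkeeping, what follows is electronic energy at B3LYP-D3(BJ)/def2-SVP in the gas phase wherever nothing else is named, with each barrier counted from the reactant at its lowest located minimum. The saddle point and the minima on both sides were optimised there, and every other level is a single point on those structures.

For the geometry's own level the calculation finds a 20.9 kcal/mol barrier in electronic energy above the reactant at its lowest located minimum at B3LYP-D3(BJ)/def2-SVP in the gas phase. Now the other levels, one name after another. The first of them yields a 22.1 kcal/mol barrier in electronic energy above the reactant at its lowest located minimum at B3LYP/6-31G(d)//B3LYP-D3(BJ)/def2-SVP in the gas phase. With the dispersion term in its name, the next one has a 20.6 kcal/mol barrier in electronic energy above the reactant at its lowest located minimum at B3LYP-D3(BJ)/6-31G(d)//B3LYP-D3(BJ)/def2-SVP in the gas phase. Then comes a 19.7 kcal/mol barrier in electronic energy above the reactant at its lowest located minimum at PBE0-D3(BJ)/def2-TZVP//B3LYP-D3(BJ)/def2-SVP in the gas phase. The two remaining levels bring a 22.0 kcal/mol barrier in electronic energy above the reactant at its lowest located minimum at ωB97M-V/def2-TZVP//B3LYP-D3(BJ)/def2-SVP in the gas phase and a 23.1 kcal/mol barrier in electronic energy above the reactant at its lowest located minimum at ωB97X-D/6-311+G(d,p)//B3LYP-D3(BJ)/def2-SVP in the gas phase.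

What about the two sides of the reaction? At the geometry's own level the ring closure comes with a -0.1 kcal/mol reaction energy in electronic energy between the separate, relaxed molecules of the two sides at B3LYP-D3(BJ)/def2-SVP in the gas phase. In the same sequence of names, we meet a 1.6 kcal/mol reaction energy in electronic energy between the separate, relaxed molecules of the two sides at B3LYP/6-31G(d)//B3LYP-D3(BJ)/def2-SVP in the gas phase and a 0.7 kcal/mol reaction energy in electronic energy between the separate, relaxed molecules of the two sides at B3LYP-D3(BJ)/6-31G(d)//B3LYP-D3(BJ)/def2-SVP in the gas phase. After them stands a -3.3 kcal/mol reaction energy in electronic energy between the separate, relaxed molecules of the two sides at PBE0-D3(BJ)/def2-TZVP//B3LYP-D3(BJ)/def2-SVP in the gas phase. The series ends with a -2.3 kcal/mol reaction energy in electronic energy between the separate, relaxed molecules of the two sides at ωB97M-V/def2-TZVP//B3LYP-D3(BJ)/def2-SVP in the gas phase and a -0.4 kcal/mol reaction energy in electronic energy between the separate, relaxed molecules of the two sides at ωB97X-D/6-311+G(d,p)//B3LYP-D3(BJ)/def2-SVP in the gas phase.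

Now your question proper, the shifts, level by level. Set against B3LYP-D3(BJ)/def2-SVP, B3LYP/6-31G(d)//B3LYP-D3(BJ)/def2-SVP raises the barrier, counted from the reactant at its lowest located minimum, by 1.2 kcal/mol, both in electronic energy in the gas phase. Set against B3LYP-D3(BJ)/def2-SVP, B3LYP-D3(BJ)/6-31G(d)//B3LYP-D3(BJ)/def2-SVP moves the barrier, counted from the reactant at its lowest located minimum, by 0.3 kcal/mol, which counts as about the same, both in electronic energy in the gas phase. Set against B3LYP-D3(BJ)/def2-SVP, PBE0-D3(BJ)/def2-TZVP//B3LYP-D3(BJ)/def2-SVP lowers the barrier, counted from the reactant at its lowest located minimum, by 1.3 kcal/mol, both in electronic energy in the gas phase. Set against B3LYP-D3(BJ)/def2-SVP, ωB97M-V/def2-TZVP//B3LYP-D3(BJ)/def2-SVP raises the barrier, counted from the reactant at its lowest located minimum, by 1.1 kcal/mol, both in electronic energy in the gas phase. Set against B3LYP-D3(BJ)/def2-SVP, ωB97X-D/6-311+G(d,p)//B3LYP-D3(BJ)/def2-SVP raises the barrier, counted from the reactant at its lowest located minimum, by 2.1 kcal/mol, both in electronic energy in the gas phase.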